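As drawn, the reactant `C/[C:1](=[C:8](\N)[C-:2](C)C)[NH+:5]=[CH2:4]` is an open chain of five reacting atoms. C2 carries a formal negative charge and two methyl groups. Its neighbour C8 bears an amino group, and C1 bears a methyl group. N5 carries the formal positive charge and one hydrogen, and C4 is an unsubstituted methylene carbon at the other terminus. The product `C[C:1]1=[C:8](N)[C:2](C)(C)[CH2:4][NH:5]1` is a neutral five-membered ring. Between the two drawings one bond, C2-C4, forms, and the double bond drawn between C4 and N5 in the reactant is a single bond in the product. The reacting atoms at the saddle point make up a ring of five.

From the structures alone the forecaster reasoned that the closure joins the two termini of a conjugated, charge-separated chain. It reasoned that cancelling the formal charges should be strongly favourable without a surrounding medium. The forecaster thought the dimethyl-substituted carbanion a very reactive nucleophile, and it thought the open methylene carbon an easily approached electrophile. Against this the forecaster pictured some cost in giving up conjugation at the carbanion and in bringing the chain termini within reach of each other. The barrier was therefore expected to be small. Since the forecaster judged the step strongly energy-releasing, the new bond was expected to be long at the saddle point.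

How long is the forming bond in the saddle-point geometry? The calculation gives C2-C4 at 2.56 Å at the transition state. On this distance: the forecast of 2.25 Å for C2-C4 came out 0.31 Å too short.

A length alone does not say how much bonding there is. For that question, charges are IAO charges and bond orders are Wiberg bond orders in the IAO basis, at B3LYP-D3(BJ)/def2-SVP on the data set's geometries. The calculation gives C2-C4 with a bond order of 0.36 at the transition state, and C2-C4 stands at 31% of its change in bond order. The chain between the termini shows C2-C8 with a bond order of 1.35, C8-C1 with a bond order of 1.36 and C4-N5 with a bond order of 1.30. The two carbons that are to be joined carry -0.05 e on C2 and -0.30 e on C4. On the position of the saddle point between the two sides: this is an early transition state.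

The height of the barrier remains to be asked. On conventions, what follows is electronic energy at B3LYP-D3/TZVP in the gas phase wherever nothing else is named, with each barrier counted from the reactant as the data set optimised it on its own. The RGD1 data set gives the energies, at B3LYP-D3/TZVP; ours, on the set's geometries, are the bond orders and charges, at B3LYP-D3(BJ)/def2-SVP; the set assigned the saddle point to this reaction with a trained classifier, and it reports no path followed from it at a DFT level. For the ring closure the calculation gives a barrier of 17.7 kcal/mol in electronic energy at B3LYP-D3/TZVP in the gas phase (above the reactant as the data set optimised it on its own). On this barrier: the blind forecast of 7.0 kcal/mol for the barrier in electronic energy at B3LYP-D3/TZVP in the gas phase (above the reactant as the data set optimised it on its own) came out 10.7 kcal/mol too low. Comparing the open chain with the ring, the calculation gives a reaction energy of -33.3 kcal/mol in electronic energy at B3LYP-D3/TZVP in the gas phase (between the molecules of the two sides, each as the data set optimised it on its own). For reopening the ring the calculation gives a reverse barrier of 51.0 kcal/mol in electronic energy at B3LYP-D3/TZVP in the gas phase (above the product as the data set optimised it on its own).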